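`C/[C:7](O[CH2:4]O)=[C:1](/C)[NH2:8]`

Start with the ring of six atoms in which the bonds change at the saddle point: C7, C1, N8, H8, H4 and C4. You can trace it on the labelled reactant, `C/[C:7](O[CH2:4]O)=[C:1](/C)[NH2:8]`. N8 carries H8 and sits on C1. C1 is joined by a double bond to C7. C7 carries an oxygen atom, and that oxygen leads on to C4, which bears H4 and a hydroxyl group.

What has to happen? Read it off the whole step: `C/[C:7](O[CH2:4]O)=[C:1](/C)[NH2:8]>>[H]/[N:8]=[C:1](\C)[C:7]1(C)O[CH:4]1O.[H][H]`. N8-H8 breaks and C4-H4 breaks. H8-H4 forms, and the two hydrogen atoms leave as `[H][H]`. C4-C7 forms. C4 and C7 were already bridged by an oxygen atom, so a ring of three atoms closes in `[H]/[N:8]=[C:1](\C)[C:7]1(C)O[CH:4]1O`. C7-C1 drops to a single bond, and C1-N8 rises to a double bond. Two bonds break, two bonds form, and two change their order.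

Now you need an energy, and an energy belongs to a level. Here is the convention for this hour: the level is B3LYP-D3(BJ)/def2-SVP in the gas phase and the energies are given in electronic energy, unless something else is named; a barrier is counted from the minimum at the reactant end of the path. The saddle point and the minima on both sides were optimised there, and the other levels are single points on those structures.

Two things are open. What does the dispersion term do to this barrier? What does the change to the other functional with its other basis set do?

Take the shifts one at a time. For the dispersion term, at B3LYP-D3(BJ)/def2-SVP, in electronic energy, the D3(BJ) dispersion term lowers the barrier, counted from the minimum at the reactant end of the path, by 2.1 kcal/mol. For the other change, going from B3LYP-D3(BJ)/def2-SVP to M06-2X/def2-TZVP//B3LYP-D3(BJ)/def2-SVP, in electronic energy in the gas phase, raises the barrier, counted from the minimum at the reactant end of the path, by 5.0 kcal/mol.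

And how high is the barrier itself? In the calculation, with the saddle point and the minima on both sides kept as optimised at B3LYP-D3(BJ)/def2-SVP, the barrier in electronic energy above the minimum at the reactant end of the path in the gas phase comes to 91.3 kcal/mol at B3LYP-D3(BJ)/def2-SVP, 93.4 kcal/mol at B3LYP/def2-SVP and 96.3 kcal/mol at M06-2X/def2-TZVP.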